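Which bonds change when `[CH2:1]=[CH:4][C:7](=[CH2:3])Br` meets `[CH2:5]=[C:2](Cl)C=O`, and how high is the barrier on each of the paths open to this pair?

Two new carbon-carbon bonds have to be made, and no bond breaks outright. C1-C4 drops to a single bond, C7-C3 drops to a single bond, C2-C5 drops to a single bond, and C4-C7 rises to a double bond. All of this is common ground. In the diene, C1 and C3 are the two methylene ends, and C7 carries the bromine. In the dienophile, C5 is the methylene end, and C2 carries the chlorine and the formyl group.

The fork lies in which ends meet. In the meta pairing C1-C5 forms and C3-C2 forms, as in `Br[C:7]([CH:4]=[CH2:1])=[CH2:3].O=C[C:2](Cl)=[CH2:5]>>O=C[C@:2]1(Cl)[CH2:3][C:7](Br)=[CH:4][CH2:1][CH2:5]1`. A six-membered ring results, with only C3 between C2 and C7. In the para pairing C1-C2 forms and C3-C5 forms, as in `Br[C:7]([CH:4]=[CH2:1])=[CH2:3].O=C[C:2](Cl)=[CH2:5]>>O=C[C@@:2]1(Cl)[CH2:1][CH:4]=[C:7](Br)[CH2:3][CH2:5]1`. The same ring size results, with two ring atoms on either side between C2 and C7. Each pairing goes by an exo and an endo name, which gives four paths: exo meta, endo para, endo meta and exo para. In all four the formyl group is s-cis to the reacting C2-C5 double bond, and at each transition state the reacting atoms form a ring of six atoms.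

By bond order is meant the Wiberg bond order in the IAO basis, at B3LYP-D3(BJ)/def2-SVP. What are the distances of the new bonds on each path, and how far has each bond come? How high is each barrier from the common zero? Can one path be named over the others?

Start with the exo meta path. Its optimised structure has 2.02 Å for C1-C5 and 2.62 Å for C3-C2 at the transition state of the exo meta path. C1-C5 has covered 48% of the way to its product bond order, and C3-C2 has covered 20% of the way to its product bond order.

Turn now to the endo para path, with the other pairing of ends. Its optimised structure has 2.74 Å for C1-C2 and 2.01 Å for C3-C5 at the transition state of the endo para path. C1-C2 has covered 16% of the way to its product bond order, and C3-C5 has covered 48% of the way to its product bond order.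

The endo meta path comes next, with 2.03 Å for C1-C5 and 2.61 Å for C3-C2 at the transition state of the endo meta path. C1-C5 has covered 48% of the way to its product bond order, and C3-C2 has covered 20% of the way to its product bond order.

The exo para path remains, with 2.76 Å for C1-C2 and 2.00 Å for C3-C5 at the transition state of the exo para path. C1-C2 has covered 16% of the way to its product bond order, and C3-C5 has covered 48% of the way to its product bond order.

Now the energies: unless something else is named, an energy here is an electronic energy at ωB97M-V/def2-TZVP on geometries from B3LYP-D3(BJ)/def2-SVP in the gas phase, and a barrier is counted from the separated molecules. The calculation gives a 17.2 kcal/mol barrier in electronic energy above the separated molecules at ωB97M-V/def2-TZVP//B3LYP-D3(BJ)/def2-SVP in the gas phase on the exo meta path. Next comes a 15.5 kcal/mol barrier in electronic energy above the separated molecules at ωB97M-V/def2-TZVP//B3LYP-D3(BJ)/def2-SVP in the gas phase on the endo para path. Then comes a 16.4 kcal/mol barrier in electronic energy above the separated molecules at ωB97M-V/def2-TZVP//B3LYP-D3(BJ)/def2-SVP in the gas phase on the endo meta path. The fourth member has a 16.2 kcal/mol barrier in electronic energy above the separated molecules at ωB97M-V/def2-TZVP//B3LYP-D3(BJ)/def2-SVP in the gas phase on the exo para path.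

Can a path be named? The barrier in electronic energy above the separated molecules at ωB97M-V/def2-TZVP//B3LYP-D3(BJ)/def2-SVP in the gas phase of the endo para path and that of the exo para path lie 0.7 kcal/mol apart, which counts as about the same, and the endo para path and the exo para path lie too close to name a winner. For the other two comparisons, the barrier in electronic energy above the separated molecules at ωB97M-V/def2-TZVP//B3LYP-D3(BJ)/def2-SVP in the gas phase of the endo para path and that of the endo meta path lie 0.9 kcal/mol apart, which counts as about the same. Across the pairings, from the exo meta path to the endo para path the barrier in electronic energy above the separated molecules at ωB97M-V/def2-TZVP//B3LYP-D3(BJ)/def2-SVP in the gas phase goes down by 1.7 kcal/mol, from 17.2 kcal/mol to 15.5 kcal/mol.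

Which of the two new bonds has come further at each transition state? At the transition state of the exo meta path, C3-C2 is less advanced than C1-C5, and C1-C5 is further along than C3-C2 at the transition state of the endo meta path. For the para pairing, at the transition state of the endo para path, C3-C5 is further along than C1-C2, and C3-C5 is further along than C1-C2 at the transition state of the exo para path.

Where on the way to the product do these structures stand? In the calculation, the transition state is early in all four paths.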